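The question is what barrier the calculation gives for the step `[O:9]=[CH2:5].NO[CH:1](N)[OH:3]>>[OH:9][CH3:5].NO[C:1](N)=[O:3]`, where this step stands among the steps of its class, and what allowance it gives for a next step of that class. In `NO[CH:1](N)[OH:3]`, C1 carries an amino group, an aminooxy group bound through its oxygen, the hydroxyl oxygen O3 with its hydrogen H3, and the hydrogen H1, while C5 in formaldehyde, `[CH2:5]=[O:9]`, carries two hydrogens and the doubly bound O9. The steps classed with this one are steps that start from two molecules, taken from a public data set and computed anew; they share one pattern of bonds with it: a carbon-hydrogen bond forms, a hydrogen-oxygen bond forms, a carbon-hydrogen bond breaks, a hydrogen-oxygen bond breaks, a carbon-oxygen single bond becomes a double bond and a carbon-oxygen double bond becomes a single bond. For the class it counts which bonds change and which of them share an atom, nothing else in the molecules; no member has more than 9 non-hydrogen atoms. Formaldehyde takes up two hydrogens from the other molecule, one from carbon and one from oxygen. H1 passes from C1 to C5: C5-H1 forms and H1-C1 breaks. H3 passes from O3 to O9: O9-H3 forms and H3-O3 breaks. C1-O3 rises to a double bond, and C5-O9 drops to a single bond. At the saddle point the reacting atoms C1, O3, H3, O9, C5 and H1 form a ring of six atoms. The products are methanol, in which C5 now bears three hydrogens and O9 bears the former H3, and `NO[C:1](N)=[O:3]`, in which C1 is now a carbonyl carbon. Gas phase, electronic energies, barriers from the separated molecules; the geometries come from B3LYP-D3(BJ)/def2-SVP. 14.0 kcal/mol at B3LYP-D3(BJ)/def2-SVP, 23.6 kcal/mol at ωB97M-V/def2-TZVP: this step's barrier moves by +9.6 kcal/mol between the two. The 30 steps of its class computed alike show +9.1 kcal/mol in the median for that change, eight of ten between +8.1 kcal/mol and +10.1 kcal/mol: this step lies inside that span. For a next step computed alike expect the barrier at ωB97M-V/def2-TZVP within 1.0 kcal/mol of its barrier at B3LYP-D3(BJ)/def2-SVP plus the class's median: the sum lay that near in eight of ten or more of the steps counted. Left as it stands, this step's 14.0 kcal/mol at B3LYP-D3(BJ)/def2-SVP lies 9.6 kcal/mol from its barrier at ωB97M-V/def2-TZVP; with the median added the sum reads 23.1 kcal/mol and misses by 0.5 kcal/mol: within the allowance. This step is one of the 30 steps counted.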